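`C[C:6]1=[C:10](C(F)(F)F)[C:7](=[O:4])[C:2](=[O:3])[O:9]1>>C[C:6]([C:10](C(F)(F)F)=[C:7]=[O:4])=[O:9].[C-:2]#[O+:3]`

`C[C:6]1=[C:10]([N+](=O)[O-])[C:7](=[O:4])[C:2](=[O:3])[O:9]1>>C[C:6]([C:10]([N+](=O)[O-])=[C:7]=[O:4])=[O:9].[C-:2]#[O+:3]`

Read from left to right, both reactions drawn here are of one class: each is a loss of carbon monoxide from a furan-2,3-dione to an alpha-oxoketene.

The single change between the two structures is the group on C10: a trifluoromethyl group in the trifluoromethyl member, and a nitro group, bound through its nitrogen, in the nitro member. Each reactant is a five-membered ring. Its members run O9, C2, C7, C10, C6 and back to O9. C2 carries the carbonyl oxygen O3, C7 carries the carbonyl oxygen O4, C6 carries a methyl group, and C6 and C10 share the ring's carbon-carbon double bond. In both members two bonds break, O9-C2 and C2-C7, and the ring opens. No new bond arises between atoms that were apart. Along the remaining chain, O9-C6 rises to a double bond, C7-C10 rises to a double bond, and C10-C6 drops to a single bond; in the departing fragment, C2-O3 rises to a triple bond. The varied group stands on C10, an atom of neither broken bond. C10 is bonded to C7, which loses C2-C7, and to C6, which is bonded to O9. The products of each member are carbon monoxide, made of C2 and O3, and an open-chain alpha-oxoketene, in which C6 bears the methyl group and O9, C10 bears the varied group, and C7 and O4 form the ketene end.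

The barriers are given in electronic energy, in the gas phase; both levels use one set of geometries, optimised at B3LYP-D3(BJ)/def2-SVP; for either member a barrier is the height above the reactant at its lowest located minimum; no lower barrier is named where the two lie within 1.0 kcal/mol.

At B3LYP-D3(BJ)/def2-SVP one finds a barrier of 28.3 kcal/mol for the trifluoromethyl member and of 27.3 kcal/mol for the nitro member; the gap, 1.0 kcal/mol, is too close to call.

At ωB97M-V/def2-TZVP the barrier is 27.7 kcal/mol for the trifluoromethyl member and 26.5 kcal/mol for the nitro member; the gap is 1.2 kcal/mol, and the lower barrier is the nitro member's.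

The trifluoromethyl member's barrier moves by -0.6 kcal/mol from B3LYP-D3(BJ)/def2-SVP to ωB97M-V/def2-TZVP, the nitro member's by -0.8 kcal/mol; the gap, the nitro member's barrier less the trifluoromethyl member's, goes from -1.0 kcal/mol to -1.2 kcal/mol: a move of 0.2 kcal/mol.

Across 391 counted pairs of 284 reactions in this class, a single barrier moves by a median of 0.7 kcal/mol, the gap of a pair by a median of 0.5 kcal/mol, signs left aside; eight of ten gaps stay within 1.9 kcal/mol; taken over the 226 pairs whose gap is called at B3LYP-D3(BJ)/def2-SVP: the same order at ωB97M-V/def2-TZVP in 198, the other order in 2, too close to call in 26; the class's count takes in this pair too.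

Turning to a further pair of the class, carry the gap over from B3LYP-D3(BJ)/def2-SVP to ωB97M-V/def2-TZVP unchanged and allow 1.9 kcal/mol, which covers eight cases of ten; a barrier by itself moves by 0.7 kcal/mol in the median, more than a gap (0.5 kcal/mol) but less than twice as far; these numbers leave aside how near either level comes to the truth.

For this pair the gap's move is 0.2 kcal/mol: within the 1.9 kcal/mol that covers eight cases of ten; the order of the two is too close to call at B3LYP-D3(BJ)/def2-SVP and called at ωB97M-V/def2-TZVP, with the nitro member the lower.

How often such an estimate holds was counted on some computed cases of the class; for further cases it may hold less often.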